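The forecaster could see the two structures, the bonds that change, the level and the medium. Every number of the calculation lay hidden from it. The step as drawn is `C/[CH:3]=[CH:7]/[CH:4]=[O:5].C[C:2](C)=[CH:8]c1ccco1>>C[C@@H:3]1[CH:7]=[CH:4][O:5][C@H:8](c2ccco2)[C:2]1(C)C`.

The step drawn here, read from left to right, is a hetero-Diels-Alder reaction of a heterodiene with an alkene.

Partner A is `C/[CH:3]=[CH:7]/[CH:4]=[O:5]`, which bears C3, C4, O5 and C7, and partner B is `C[C:2](C)=[CH:8]c1ccco1`, which bears C2 and C8.

Which atoms are involved? C3 carries a methyl group, C4 carries the oxygen O5, C2 carries two methyl groups and C8 carries the furan ring. Two bonds form, C3-C2 and O5-C8. C3-C7 drops to a single bond, C4-O5 drops to a single bond, C2-C8 drops to a single bond and C7-C4 rises to a double bond. The product holds a six-membered ring of C3, C7, C4, O5, C8 and C2.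

What should this pair do? The forecaster reasoned that the aldehyde oxygen would leave the heterodiene poor in electrons, with C3 as its most electrophilic end. The furyl ring and the two methyl groups should push electron density into the alkene. The forecaster concluded that C2 would attack C3 as the nucleophile. The furyl ring should stabilise a cationic C8 until O5 could capture it.

What should follow for the geometry and the climb? The forecaster expected C3-C2 to be well advanced at the transition state. O5-C8 should lag and stay long. The forecaster judged that an advanced carbon-carbon bond beside a long carbon-oxygen bond would place the transition state roughly midway, in a central position. The forecaster reasoned that C2 would become quaternary and that this would raise the barrier.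

How long are the forming bonds? The calculation locates a saddle point with a single imaginary frequency of 537i cm-1. Its structure shows a C3-C2 distance of 1.99 Å at the transition state.

The forecast of 2.10 Å for C3-C2 came out 0.11 Å too long, which counts as a hit.

The same structure shows an O5-C8 distance of 2.19 Å.

The forecast of 2.65 Å for O5-C8 came out 0.46 Å too long.

Where does the saddle point stand on the path? For this question, bond orders are Wiberg bond orders in the IAO basis and charges are IAO charges, at B3LYP-D3(BJ)/def2-SVP. The structure carries a C3-C2 bond order of 0.54 at the transition state and an O5-C8 bond order of 0.27. Within partner A, it has a C3-C7 bond order of 1.30, a C7-C4 bond order of 1.41 and a C4-O5 bond order of 1.49. Partner B contributes a C2-C8 bond order of 1.29. C3-C2 has covered 56% of the way to its product bond order, and O5-C8 has covered 29% of the way to its product bond order. On average the two forming bonds stand at 42% of their change in bond order. The two forming bonds also give a synchronicity of 0.68 at the transition state. The blind forecast that the transition state would be central holds: the transition state is central.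

Which frontier orbitals face each other across the smaller gap? Partner B has the HOMO of partner B at -5.5 eV at B3LYP-D3(BJ)/def2-SVP, and partner A has the LUMO of partner A at -1.8 eV at B3LYP-D3(BJ)/def2-SVP. The gap from the HOMO of partner B to the LUMO of partner A at B3LYP-D3(BJ)/def2-SVP, 3.7 eV, is smaller than the gap from the HOMO of partner A to the LUMO of partner B at B3LYP-D3(BJ)/def2-SVP, 6.2 eV.

What does the climb cost? Unless something else is named, an energy here is an electronic energy at ωB97M-V/def2-TZVP on geometries from B3LYP-D3(BJ)/def2-SVP in the gas phase and a barrier is counted from the separated molecules. Reshaping the partners for the saddle point has its price: the electronic distortion energy of partner A at B3LYP-D3(BJ)/def2-SVP in the gas phase, 24.1 kcal/mol, is larger than that of partner B, 20.3 kcal/mol. Against this cost stands an electronic interaction energy of -20.5 kcal/mol between the two distorted partners at the transition state at B3LYP-D3(BJ)/def2-SVP in the gas phase. The whole step has a reaction energy that comes to -24.2 kcal/mol in electronic energy between the separate, relaxed molecules of the two sides at ωB97M-V/def2-TZVP//B3LYP-D3(BJ)/def2-SVP in the gas phase.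

How high is the barrier, then? The geometry's own method yields a barrier that comes to 23.8 kcal/mol in electronic energy above the separated molecules at B3LYP-D3(BJ)/def2-SVP in the gas phase. Next comes a barrier that comes to 30.4 kcal/mol in electronic energy above the separated molecules at ωB97M-V/def2-TZVP//B3LYP-D3(BJ)/def2-SVP in the gas phase. The blind forecast of 22.0 kcal/mol for the barrier in electronic energy above the separated molecules at ωB97M-V/def2-TZVP//B3LYP-D3(BJ)/def2-SVP in the gas phase came out 8.4 kcal/mol too low.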